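`Fc1cccc([N:8]=[N+:9]=[N-:2])c1.N#CC[CH:6]=[CH2:5]>>N#CC[C@H:6]1[N:2]=[N:9][N:8](c2cccc(F)c2)[CH2:5]1`

`Fc1cccc([N:8]=[N+:9]=[N-:2])c1.O=[N+]([O-])[CH:6]=[CH2:5]>>O=[N+]([O-])[C@H:6]1[N:2]=[N:9][N:8](c2cccc(F)c2)[CH2:5]1`

As drawn, from left to right, either reaction is a 1,3-dipolar cycloaddition of an azide to an alkene.

What stays the same in both reactions is the azide: a benzene ring with a fluorine meta to a chain of three nitrogen atoms. N8 is the chain atom bonded to the ring, N9 is the central atom with a formal positive charge, and N2 is the terminal atom with a formal negative charge. The alkene in each reaction also has a constant part, a methylene end, C5, doubly bonded to C6, which carries one hydrogen and one substituent.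

The bond changes as drawn are common to the cyanomethyl member and the nitro member. N8-C5 forms and N2-C6 forms, joining the two ends of the azide chain to the two alkene carbons. C5-C6 drops to a single bond, and so does N8-N9. No connection between atoms is drawn as breaking.

The one group that is changed sits directly on C6, an atom that forms a new bond. In the cyanomethyl member, C6 is bonded to a methylene carbon that carries the cyano group. In the nitro member, C6 is bonded to the nitrogen of the nitro group.

Each product contains a five-membered ring, running N8, N9, N2, C6, C5 and back to N8, with a double bond between N2 and N9. The fluorophenyl ring stays on N8, and the varied group stays on C6.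

A barrier means, for both members, the height above the separated molecules; one set of geometries, from B3LYP-D3(BJ)/def2-SVP, serves both levels; every barrier below is an electronic energy in the gas phase; at 1.0 kcal/mol or less a gap counts as too close to call.

At B3LYP-D3(BJ)/def2-SVP the calculation gives 12.3 kcal/mol for the cyanomethyl member and 10.8 kcal/mol for the nitro member; the gap is 1.5 kcal/mol, and the lower barrier is the nitro member's.

The cyanomethyl member comes to a barrier of 18.4 kcal/mol at ωB97M-V/def2-TZVP, the nitro member to one of 15.9 kcal/mol: the nitro member has the lower one, by 2.5 kcal/mol.

The barriers move by +6.1 kcal/mol for the cyanomethyl member and by +5.1 kcal/mol for the nitro member between B3LYP-D3(BJ)/def2-SVP and ωB97M-V/def2-TZVP; taken as the nitro member's barrier less the cyanomethyl member's, the gap is -1.5 kcal/mol at B3LYP-D3(BJ)/def2-SVP and -2.5 kcal/mol at ωB97M-V/def2-TZVP, a move of 1.0 kcal/mol.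

Among 490 counted pairs that 505 reactions of the class form, 6.2 kcal/mol is the median size of a barrier's move and 0.4 kcal/mol that of a gap's; eight of ten gaps move by 0.8 kcal/mol or less; the order that is called at B3LYP-D3(BJ)/def2-SVP, in 278 pairs, stands at ωB97M-V/def2-TZVP in 240, is turned round in none and is too close to call in 38; the count holds this pair too.

Turning to a further pair of the class, take the gap at B3LYP-D3(BJ)/def2-SVP as the estimate of the gap at ωB97M-V/def2-TZVP, usually to within 0.8 kcal/mol; the barriers themselves move at least twice as far: 6.2 kcal/mol in the median against 0.4 kcal/mol; none of these numbers says how accurate either level is.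

This pair's own move of the gap, 1.0 kcal/mol, lies beyond the 0.8 kcal/mol of eight in ten; the pair's order holds: the nitro member has the lower barrier at B3LYP-D3(BJ)/def2-SVP and at ωB97M-V/def2-TZVP.

How often such an estimate holds was counted on some computed cases of the class; for further cases it may hold less often.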